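`N/[N:4]=[NH+:8]\[CH-:7]N.C[CH2:1]C`

Amino groups sit on C7 and on N4 in `N/[N:4]=[NH+:8]\[CH-:7]N.C[CH2:1]C>>C[CH:1](C)[CH:7](N)[NH:8][NH:4]N`. A class here gathers steps in which the same bonds change; in this step a carbon-carbon bond forms, a hydrogen-nitrogen bond forms, a carbon-hydrogen bond breaks and a nitrogen-nitrogen double bond becomes a single bond; its fellow members are steps that start from two molecules, from a public data set, recomputed here. Membership goes by the changing bonds and by which of them share an atom, not by what else the molecules bear; the largest member has 9 non-hydrogen atoms. One molecule, `N[CH-:7]/[NH+:8]=[N:4]\N`, is an open chain in which C7 bears one hydrogen, its amino group and a formal negative charge. Its neighbour N8 bears one hydrogen and a formal positive charge, and stands between C7, to which it is joined by a single bond, and N4, to which it is joined by a double bond. The other molecule is propane, `C[CH2:1]C`, an uncharged alkane whose central carbon C1 bears two methyl groups and two hydrogens, one of them H1. In the step, the C1-H1 bond breaks and H1 passes to N4, where the N4-H1 bond forms. C1 becomes attached to C7 through the new bond C7-C1, and N8-N4 drops to a single bond. At the saddle point, C1, H1, N4, N8 and C7 form a ring of five atoms. The product, `C[CH:1](C)[CH:7](N)[NH:8][NH:4]N`, is an open chain with neither formal charge: C7 bears C1 in its new bond, and N4 bears the former H1 beside its amino group. Both barriers are electronic energies in the gas phase, counted from the separated molecules, on geometries from B3LYP-D3(BJ)/def2-SVP. At B3LYP/def2-SVP this step's barrier is 41.5 kcal/mol, at B3LYP-D3(BJ)/def2-SVP 34.5 kcal/mol: a move by -7.0 kcal/mol. Among the 44 steps of its class computed alike the median move is -5.6 kcal/mol; between -6.8 kcal/mol and -4.4 kcal/mol lie eight of ten: this step lies under the lower end of that span. What carries over to a next step computed alike is the barrier at B3LYP/def2-SVP plus the class's median, with an allowance of 1.2 kcal/mol, as an estimate of the barrier at B3LYP-D3(BJ)/def2-SVP: in the class itself that held for eight of ten or more of the steps. Left as it stands, this step's 41.5 kcal/mol at B3LYP/def2-SVP lies 7.0 kcal/mol from its barrier at B3LYP-D3(BJ)/def2-SVP; once the median is added the distance is 1.4 kcal/mol (the sum: 35.9 kcal/mol): outside the allowance. This step is one of the 44 steps counted.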